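`Fc1cc(F)cc([CH2:8][OH:5])c1.C1CC1[N:2]=[CH2:4]>>Fc1cc(F)cc([CH:8]=[O:5])c1.C1CC1[NH:2][CH3:4]`

`C1COC([CH2:8][OH:5])O1.C1CC1[N:2]=[CH2:4]>>C1COC([CH:8]=[O:5])O1.C1CC1[NH:2][CH3:4]`

As drawn, from left to right, either reaction is an uncatalysed transfer of two hydrogens from an alcohol to an imine.

The imine is the same in both reactions: a methylene carbon, C4, is doubly bonded to N2, and N2 carries a cyclopropyl group. The reacting part of the alcohol is also the same. C8 is a methylene carbon that bears the hydroxyl oxygen O5 and, among its hydrogens, H8; O5 bears H5. Two bonds break, H8-C8 and O5-H5, and two form, H8-C4 and H5-N2. H8 passes from carbon to carbon, and H5 passes from oxygen to nitrogen. C8-O5 rises to a double bond, and C4-N2 drops to a single bond.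

The one group that is changed stands directly on C8, an atom that loses a bond to hydrogen. In the 3,5-difluorophenyl member, this group is a benzene ring with a fluorine on each of the two positions meta to its point of attachment. In the 1,3-dioxolan-2-yl member, it is a saturated five-membered ring of three carbons and two oxygens, attached through the carbon that lies between the two oxygens. The fluorines and the ring oxygens stand further off from the reacting atoms. Each member gives an aldehyde, with the changed group on the carbonyl carbon C8. Both give the same secondary amine, in which N2 bears the former H5, the cyclopropyl group and a methyl group formed from C4 and the former H8.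

Two barriers that lie 1.0 kcal/mol or less apart count as too close to call; all barriers here are electronic energies in the gas phase; either member's barrier starts from the separated molecules; the energies at both levels rest on the geometries optimised at B3LYP-D3(BJ)/def2-SVP.

At B3LYP/def2-SVP, the 3,5-difluorophenyl member has a barrier of 23.4 kcal/mol and the 1,3-dioxolan-2-yl member one of 25.5 kcal/mol; between the two lies a gap of 2.1 kcal/mol, the 3,5-difluorophenyl member being the lower.

The barriers at B3LYP-D3(BJ)/def2-SVP are 17.1 kcal/mol for the 3,5-difluorophenyl member and 18.8 kcal/mol for the 1,3-dioxolan-2-yl member; the 3,5-difluorophenyl member's is the lower by 1.7 kcal/mol.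

Going from B3LYP/def2-SVP to B3LYP-D3(BJ)/def2-SVP, the barrier of the 3,5-difluorophenyl member moves by -6.3 kcal/mol, that of the 1,3-dioxolan-2-yl member by -6.7 kcal/mol; the 1,3-dioxolan-2-yl member's barrier less the 3,5-difluorophenyl member's makes a gap of +2.1 kcal/mol before the change and of +1.7 kcal/mol after, a move of 0.4 kcal/mol.

Over 192 counted pairs, made of 189 reactions of this class, barriers move by 6.5 kcal/mol in the median, gaps by 0.3 kcal/mol, each taken without its sign; in eight of ten pairs the gap moves by 0.9 kcal/mol at most; 99 of the pairs have a gap that is called at B3LYP/def2-SVP: at B3LYP-D3(BJ)/def2-SVP the order is kept in 89 of these, turned round in none and too close to call in 10; the class's count takes in this pair too.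

Where a further pair of the class comes in, carry the gap over from B3LYP/def2-SVP to B3LYP-D3(BJ)/def2-SVP unchanged and allow 0.9 kcal/mol, which covers eight cases of ten; a barrier by itself moves by 6.5 kcal/mol in the median, at least twice as far as a gap (0.3 kcal/mol); these numbers leave aside how near either level comes to the truth.

Here the gap moves by 0.4 kcal/mol, which is within the allowance of 0.9 kcal/mol; the 3,5-difluorophenyl member has the lower barrier at B3LYP/def2-SVP and at B3LYP-D3(BJ)/def2-SVP alike: the order holds.

How often such an estimate holds was counted on some computed cases of the class; for further cases it may hold less often.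

The barriers are better taken from ωB97M-V/def2-TZVP, which on the same geometries gives 27.6 kcal/mol for the 3,5-difluorophenyl member and 29.7 kcal/mol for the 1,3-dioxolan-2-yl member.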